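`CC(=O)O/[CH:9]=[CH:7]/[CH:2]=[CH2:6].C[C:1](c1ccco1)=[S:8]>>CC(=O)O[C@H:9]1[CH:7]=[CH:2][CH2:6][C@:1](C)(c2ccco2)[S:8]1`

`CO/[CH:9]=[CH:7]/[CH:2]=[CH2:6].C[C:1](c1ccco1)=[S:8]>>CO[C@@H:9]1[CH:7]=[CH:2][CH2:6][C@@:1](C)(c2ccco2)[S:8]1`

The pair shown is made of two reactions of a single class: each time, from left to right as drawn, a hetero-Diels-Alder reaction of a diene with a thiocarbonyl compound.

The single change between the two: the acetoxy member has an acetoxy group on C9, the methoxy member a methoxy group on C9. Left-hand side, in each member: two separate molecules. One is the open-chain diene, a chain of C9, C7, C2 and C6, with double bonds between C7 and C9 and between C6 and C2, and a methylene end at C6. The other is the thiocarbonyl compound, identical in both members: a carbon-sulfur double bond between C1 and S8, with a methyl group and a furan ring on C1. Right-hand side: one molecule, holding a six-membered ring of C9, C7, C2, C6, C1 and S8. For both members, the right-hand side has two bonds that the left-hand side lacks: C6-C1 forms and C9-S8 forms. No bond is gone outright. C7-C9 drops to a single bond, C6-C2 drops to a single bond, C1-S8 drops to a single bond, and C2-C7 rises to a double bond. The changed group is bonded through its oxygen to C9 on both sides, directly on an atom whose bonds change. On the left-hand side, C9 is the diene end opposite C6; on the right-hand side, C9 is the ring carbon bonded to S8 and C7.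

Lower means more negative or less positive, and a lower member is named only where the two differ by more than 1.0 kcal/mol; what is compared throughout is the electronic reaction energy at B3LYP-D3(BJ)/def2-SVP; the four numbers rest on the structures optimised in the gas phase; a reaction energy is, for both members, the difference between the separate, relaxed molecules of the two sides, left-hand side subtracted from right-hand side.

In the gas phase, -28.4 kcal/mol is computed as the reaction energy of the acetoxy member, -25.7 kcal/mol as that of the methoxy member: the acetoxy member is lower in reaction energy by 2.7 kcal/mol.

The acetoxy member's reaction energy in a conductor-like polarizable continuum model of toluene amounts to -27.3 kcal/mol, the methoxy member's to -24.3 kcal/mol: a difference of 3.0 kcal/mol, and the acetoxy member lies lower.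

On paper, the methoxy member's reaction forwards and the acetoxy member's backwards add up to an exchange, whose energy is the methoxy member's reaction energy less the acetoxy member's.

The shifts from the gas phase to the conductor-like model of toluene are +1.1 kcal/mol (the acetoxy member) and +1.4 kcal/mol (the methoxy member): the difference goes from +2.7 kcal/mol to +3.0 kcal/mol, a change of 0.3 kcal/mol.

For 32 counted pairs from 54 reactions of the class, by size, reaction energies shift by 0.8 kcal/mol in the median and differences change by 0.1 kcal/mol; eight in ten differences change by no more than 0.3 kcal/mol; ranking is possible in the gas phase for 26 pairs: in the conductor-like model of toluene the ranking comes out the same in 26, opposite in none, too close to call in none; this pair was itself counted for the class.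

Given a further pair from this class, the difference in the gas phase serves as the estimate in the conductor-like model of toluene, to within 0.3 kcal/mol eight times out of ten; the ranking is kept in 26 of 26 ranked pairs; for a single reaction energy the median shift is 0.8 kcal/mol: at least twice a difference's 0.1 kcal/mol; agreement between the two settings is counted; the accuracy of the continuum model is a separate matter.

Held against that rule, this pair's difference changes by 0.3 kcal/mol, within the rule's 0.3 kcal/mol; in the gas phase as in the conductor-like model of toluene, the lower reaction energy belongs to the acetoxy member.

How often such an estimate holds was counted on some computed cases of the class; for further cases it may hold less often.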